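Which bonds change in the step `CC(C)/[CH:7]=[S+:9]/[O-:6].CCC[C:1]#[C:3]C>>CCC[C:1]1=[C:3](C)[O:6][S:9][C@@H:7]1C(C)C`, and what barrier does the calculation give for it?

The bonds to be made are C7-C1 and O6-C3, and in the same step C7-S9 drops to a single bond while C1-C3 goes from a triple to a double bond. The step drawn here, read from left to right, is a 1,3-dipolar cycloaddition of a sulfine (a thiocarbonyl oxide) to an alkyne. This sulfine has two forms, and this step starts from the one with the larger group on carbon across from the oxygen; its barrier and reaction energy count from that form alone.

In the sulfine, C7 bears one hydrogen and an isopropyl group and is double-bonded to S9. S9 carries the formal positive charge and is bonded to O6, which carries the formal negative charge. The alkyne is unsymmetrical and internal: C1 bears a propyl group and C3 a methyl group. The product is a five-membered ring in which sulfur and oxygen are neighbours and neither bears a formal charge. C3 now carries O6 as well as its methyl group, C1 carries C7 as well as its propyl group, and C7 is a stereocentre bonded to S9.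

Gas phase, electronic energies, barriers from the complex of the two partners; the geometries come from B3LYP-D3(BJ)/def2-SVP. This step's barrier is 22.3 kcal/mol at B3LYP/def2-SVP and 20.1 kcal/mol at B3LYP-D3(BJ)/def2-SVP: it moves by -2.2 kcal/mol. The class's own record, 50 steps computed alike: a median move of -2.9 kcal/mol, eight of ten from -4.0 kcal/mol to -1.4 kcal/mol: this step lies inside that span. What to allow for on a next step of this class computed alike: 1.5 kcal/mol around the barrier at B3LYP/def2-SVP with the class's median added, as in eight of ten or more of these steps. Left as it stands, this step's 22.3 kcal/mol at B3LYP/def2-SVP lies 2.2 kcal/mol from its barrier at B3LYP-D3(BJ)/def2-SVP; with the median added the sum reads 19.4 kcal/mol and misses by 0.7 kcal/mol: within the allowance. The 50 steps counted include this step.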